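The case is the addition `FC(F)(F)[N+:1](=[O:3])[O-:5].CO[CH:6]=[CH2:4]>>CO[C@@H:6]1[O:5][N:1](C(F)(F)F)[O:3][CH2:4]1`. In the first partner, N1 carries a trifluoromethyl group and two oxygens, and it is drawn with a formal positive charge, a double bond to O3 and a single bond to O5, which bears the formal negative charge. Neither oxygen carries any other group. In the second partner, C6 carries a methoxy group and one hydrogen, C4 is a bare methylene end, and a double bond joins the two carbons.

Reading across to the product, each oxygen of the nitro group has a carbon as a new neighbour: O3 is bonded to C4 and O5 to C6. A ring of five atoms results, running N1, O3, C4, C6, O5 and back to N1. O3-C4 and O5-C6 are the two bonds that form, and they form in the same step. No atom is lost, so the product holds every atom of both partners.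

Two bonds drawn double change as well: O3-N1 drops to a single bond and C4-C6 drops to a single bond. N1-O5 is drawn single on both sides of the arrow. The formal charges are gone from the product, where N1 is a neutral nitrogen with three single bonds, to O3, O5 and the trifluoromethyl carbon. C6 carries two oxygens, the methoxy oxygen and O5, along with C4 and its hydrogen, which makes it the one stereocentre as drawn. O5 stands in the ring between the atoms that bear the two substituents, N1 and C6.

The drawing stops at the bonds; the height of the barrier for this step takes a calculation.

No structure was relaxed in a solvent: each number there rests on single points at the gas-phase geometries and is set against the gas phase; energies are electronic, at B3LYP-D3(BJ)/def2-SVP, the barrier counted from the complex of the two partners; 0.5 kcal/mol or less counts as about the same. The structure at issue is the exo saddle point, whose five reacting atoms form a ring. The calculation gives a barrier of 18.5 kcal/mol in the gas phase for this step. For acetonitrile, the conductor-like model lowers the barrier by 0.8 kcal/mol; SMD lowers it by 1.0 kcal/mol. For toluene, the conductor-like model lowers the barrier by 0.4 kcal/mol; SMD lowers it by 0.1 kcal/mol: both count as about the same as in the gas phase. Between the two solvents in the conductor-like model the barrier differs by 0.4 kcal/mol, which counts as about the same. Charges are IAO charges. The labelled atoms are N1, O3 and O5 of the nitro group and C4 and C6 of the carbon-carbon double bond: O3-C4 and O5-C6 form at them, O3-N1 and C4-C6 drop to single bonds, and N1-O5 is drawn single on both sides. At the transition state the labelled atoms bear 0.24 e less charge, signs aside, than at the reactant end of the path. Take 100 steps computed alike whose labelled atoms bear over 0.10 e less charge, signs aside, at the transition state: acetonitrile in the conductor-like model lowers the barrier in 31 of them, leaves it about the same in 36 and raises it in 33; this step is among the 31 with the lower barrier; in SMD acetonitrile lowers this step's barrier.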